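`[H]/N=[CH:5]/[N:8](C)[C:1](N)=[O:6]`

Take the ring of four reacting atoms at the saddle point, C1, O6, C5 and N8, and look at the step that passes through it: `[H]/N=[CH:5]/[N:8](C)[C:1](N)=[O:6]>>[H]/N=[CH:5]/[O:6]/[C:1](N)=[N:8]/C`. The steps of one class all share one pattern of changing bonds between the same elements; in this step a carbon-oxygen bond forms, a carbon-nitrogen bond breaks, a carbon-nitrogen single bond becomes a double bond and a carbon-oxygen double bond becomes a single bond; the members are steps that start from one molecule, taken from two public data sets and computed anew. Membership goes by the changing bonds and by which of them share an atom, not by what else the molecule bears; the largest member has 10 non-hydrogen atoms.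

What is the reactant? You are looking at a urea, neutral as drawn, with C1 as its carbonyl carbon. C1 carries a double bond to O6, an amino group and a single bond to N8. What does N8 carry? It has three carbon neighbours, namely C1, a methyl group and C5, and no hydrogen. And C5? It is an imine carbon: it bears one hydrogen, a double bond to a nitrogen with a hydrogen of its own, and a single bond to N8. O6 is a terminal oxygen, and in the reactant it has no bond to C5.

Which bonds change? Start at C5: the new bond C5-O6 forms, and C5-N8 breaks. Now turn to C1: C1-N8 rises to a double bond, and C1-O6 drops to a single bond.

What do you have in the product? O6 now bridges C5 and C1 through two single bonds, and N8, with its methyl group, is an imine nitrogen on C1, a carbon that also bears the amino group.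

The two barriers are taken from the minimum at the reactant end of the path; one level serves throughout, B3LYP-D3(BJ)/def2-SVP, for geometries and harmonic frequencies too; free energies are for an ideal gas at 1 atm, 298.15 K; in this class one molecule passes through the saddle point. To the electronic barrier are added the changes in zero-point energy and thermal enthalpy and the entropy term, which is minus the temperature times the change in entropy. In electronic energy the barrier is 61.7 kcal/mol, in free energy 58.7 kcal/mol: this step's correction comes to -3.0 kcal/mol. A lone molecule gives up neither its translation nor much of its rotation on the way up, so the entropy term stays small: -0.5 kcal/mol. Counted over 111 of the class's steps, the correction has a median of -2.3 kcal/mol; the middle four fifths reach from -3.1 kcal/mol to -1.1 kcal/mol; the step told here lies inside that range. Taking 2.3 kcal/mol off the electronic barrier of each of these steps gave the one in free energy to within 1.2 kcal/mol in at least four cases in five: the margin to keep. Checked on this step itself: 59.4 kcal/mol from the rule, 58.7 kcal/mol from the calculation, a distance of 0.7 kcal/mol, inside the margin.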